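Let us start with what is drawn on the board. The reactant is `O=C[C@H]1[C@H]2CCN21`, with labels `C1CN2[C@H]1[C@@H:5]2[CH:1]=[O:2]`. C5 is a ring carbon; it belongs to a three-membered ring made up of C5, the nitrogen and the neighbouring ring carbon. That nitrogen and that carbon also belong to a four-membered ring, and the two rings share the bond between them. On C5 hangs the formyl group: C1, doubly bonded to O2 and carrying H1. The products are `C1CN2[CH2:5][C@@H]12` and `[C-:1]#[O+:2]`. The carbon-nitrogen skeleton is the same on both sides of the arrow. Apart from C1-O2 rising to a triple bond, what has to happen is confined to three atoms: C1-C5 breaks, C1-H1 breaks, and C5-H1 forms. At the saddle point C1, C5 and H1 make a ring of three atoms.

What would one say with only this drawing in hand? The forecaster reasoned that the nitrogen next to C5 could steady C5 while the bond to the formyl carbon stretches. It expected the carbon-carbon cleavage to come before the hydrogen transfer, and it pictured H1 swinging over to C5 only afterwards. The forecaster concluded that the transition state should be late, with the new bond to hydrogen only partly made. It thought the separation of the two events would be marked enough to call the path two stages through a single saddle. For the height, the forecaster argued that the nitrogen and the small rings should take something off what a plain alkyl aldehyde would need.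

Now we walk the path, and we need two conventions on the board. For the energies, what follows is electronic energy at B3LYP-D3(BJ)/def2-SVP in the gas phase wherever nothing else is named, with each barrier counted from the minimum at the reactant end of the path. For the bonds, by bond order is meant the Wiberg bond order in the IAO basis, by charge the IAO charge.

We look at the three-atom corner near the start of the stretch, asking where H1 stands relative to its two carbons: at 2% of the stretch of the path in which the bonds change the electronic energy at B3LYP-D3(BJ)/def2-SVP in the gas phase is 20.1 kcal/mol above the minimum at the reactant end of the path, with C5-H1 at 2.47 Å (bond order 0.01), C1-H1 at 1.11 Å (0.91), C1-C5 at 1.76 Å (0.86).

Next we want the top of the hill. Where does it lie? In the calculation, the transition state comes at 39% of the stretch of the path in which the bonds change. Its height comes out as an 88.4 kcal/mol barrier in electronic energy above the minimum at the reactant end of the path at B3LYP-D3(BJ)/def2-SVP in the gas phase. On the same geometries the second functional returns an 89.4 kcal/mol barrier in electronic energy above the minimum at the reactant end of the path at ωB97M-V/def2-TZVP//B3LYP-D3(BJ)/def2-SVP in the gas phase. As to that height, the blind forecast of 74.0 kcal/mol for the barrier in electronic energy above the minimum at the reactant end of the path at B3LYP-D3(BJ)/def2-SVP in the gas phase lies 14.4 kcal/mol under the calculated value.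

How do the three bonds compare at the saddle itself? For the carbon-carbon bond against the new bond, at the transition state, C1-C5 is further along than C5-H1. For the two bonds to hydrogen, at the transition state, C1-H1 and C5-H1 are about equally far along. Regarding the position of the saddle, the blind forecast that the transition state would be late does not hold: judged by how far the bond changes have come, the transition state is early.

Beyond the top, the thing to watch is H1 between C1 and C5. The computed path says that at 51% of the stretch of the path in which the bonds change the electronic energy at B3LYP-D3(BJ)/def2-SVP in the gas phase is 63.8 kcal/mol above the minimum at the reactant end of the path, with C5-H1 at 1.34 Å (bond order 0.48), C1-H1 at 1.27 Å (0.42), C1-C5 at 2.19 Å (0.37).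

Then the question of how each bond's own midpoint is placed on the stretch. For the bond to the departing carbon, C1-C5 is half changed at 44% of the stretch of the path in which the bonds change. For the hydrogen, C1-H1 is half changed at 50% of that stretch, and C5-H1 is half changed at 50% of that stretch. On the sequence: the blind forecast that C1-C5 would change before C5-H1 along the path has the numbers leaning in its favour: they put C1-C5 ahead, though not by enough on every measure for a firm call. The forecast that the path would run in two stages does not hold: the path runs in one stage.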